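In `CCC(=O)[C:2]1=[CH:6][CH2:1][C:7]1=O>>CCC(=O)[C:2]([CH:6]=[CH2:1])=[C:7]=O`, C7-C1 is the bond that has to break, and no new bond has to be made. As drawn, from left to right, this step is an electrocyclic ring opening of a cyclobutenone to a vinylketene.

The reactant is a four-membered carbon ring made up of C2, C6, C1 and C7, with a double bond between C2 and C6 and a ketone carbonyl on C7. C2 carries the one substituent, a propanoyl group, attached through its own ketone carbon. This places one carbonyl group on C2 beside the ring carbonyl on C7, and C2 is bonded directly to C7. C6 bears one hydrogen and C1 bears two. C1 is the ring's methylene, lying between C6 and the carbonyl carbon C7.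

C7-C1 breaks, and this is the one bond lost in the step. No bond forms between atoms that were apart in the reactant, and no hydrogen changes its carbon. C7-C2 rises to a double bond, C6-C1 rises to a double bond, and C2-C6 drops to a single bond. No bond of the propanoyl group is among those that change.

The product is open-chain. C7 now bears just its oxygen and its double bond to C2, as the central carbon of a ketene. C2 now carries the propanoyl group, that ketene double bond and a vinyl group attached through C6. C1 is the terminal methylene of the vinyl group.

Both barriers are electronic energies in the gas phase, counted from the reactant at its lowest located minimum, on geometries from B3LYP-D3(BJ)/def2-SVP. 24.5 kcal/mol at B3LYP/def2-SVP, 23.6 kcal/mol at B3LYP-D3(BJ)/def2-SVP: this step's barrier moves by -0.9 kcal/mol between the two. For that change the class's median is -0.5 kcal/mol over 578 steps computed alike; eight of ten lie between -1.3 kcal/mol and +0.1 kcal/mol; this step lies inside that span. Between B3LYP/def2-SVP and B3LYP-D3(BJ)/def2-SVP the class's median move is small, -0.5 kcal/mol: on a next step of this class computed alike it is the allowance that counts: 0.8 kcal/mol around the barrier at B3LYP/def2-SVP with the median added, as in eight of ten or more of these steps. This step's own sum, 24.0 kcal/mol, misses its barrier at B3LYP-D3(BJ)/def2-SVP by 0.4 kcal/mol: within the allowance.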